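`[Rh+2:2]<-1<-2<-3<-4(<-[n:5]5c(-c6ccc(-c7c(C)noc7C)c[cH:6]6)nc(c(O)c5C(O)=O)O)(<-[c]5([c]4(C)[c]3(C)[c-]2(C)[c]15C)C)[O:1]C(C)=[O:3]`

Next to Rh2 sits N5, a nitrogen of a pyrimidine ring that also carries a carboxylic acid on the neighbouring carbon, hydroxyl groups and an aryl ring; C6 and H6 lie at the edge of that aryl ring, which bears a dimethylisoxazole. The step is drawn here: `[Rh+2:2]<-1<-2<-3<-4(<-[n:5]5c(-c6ccc(-c7c(C)noc7C)c[cH:6]6)nc(c(O)c5C(O)=O)O)(<-[c]5([c]4(C)[c]3(C)[c-]2(C)[c]15C)C)[O:1]C(C)=[O:3]>>[Rh+2:2]<-1<-2<-3<-4<-5(<-[O:1]=C(C)[OH:3])([c:6]6cc(-c7c(C)noc7C)ccc6-c6nc(c(c(C(=O)O)[n:5]61)O)O)<-[c]1(C)[c]5([c]2(C)[c-]3([c]41C)C)C`

The step is a carbon-hydrogen cleavage at rhodium in which a bound carboxylate takes the hydrogen. The ligands on Rh2 at the start include pentamethylcyclopentadienyl and acetate. Both geometries and energies were obtained with OrbMol v2, which is a neural network potential. At the start C6 touches Rh2, a contact that is not drawn. This is a single step of the cycle, from a complex taken as already formed. By the drawing, Rh2-C6 and H6-O3 form, and C6-H6 breaks. In the end form, Rh2, N5, C6 and the carbons between them make a five-membered ring, and acetic acid stays on Rh2 through O1.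

Given the structures, the kind of step and a remark on the starting form, and no number, the forecaster read the metal as electron-rich under its bulky methylated ring, held by N5, with the acetate on O1 leaving O3 free to reach H6. The forecaster reasoned that the starting contact meant much of the cost of bringing the aryl edge up and opening the acetate had been paid, so the barrier should be modest and mainly pay for stretching C6-H6 as the proton moved to O3. The positive charge, the forecaster judged, made the rhodium electrophilic, and the lack of an ion partner in the gas phase favoured a compact, six-membered transition state. The carboxylic acid beside N5 was taken to crowd the metal and twist the biaryl link, adding some strain to the flat five-membered metallacycle, while its electron withdrawal weakened the donor ring, an effect the hydroxyl groups partly offset. The remote dimethylisoxazole was dismissed as having little effect. The forecaster then judged the step slightly downhill, with acetic acid kept on the metal through its carbonyl oxygen and a strong rhodium-aryl bond offsetting the lost carbon-hydrogen bond despite the chelate strain. At the saddle point the forecaster pictured the metal-carbon bond as nearly formed and the carbon-hydrogen bond as substantially stretched, with the proton roughly midway to O3.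

OrbMol v2 imitates ωB97M-V/def2-TZVPD; a small network taught at that level on similar steps corrected the electronic energies. The complex is a singly charged cation, taken without a counterion. The measure is gas-phase electronic energy, from the starting minimum. The calculation gives a barrier that comes to 8.1 kcal/mol and 18.8 kcal/mol for the reverse step. One initial conformer lies behind the barrier. The barrier is counted from the form with a free carboxylate arm, not from the chelate. The guess of 11.0 kcal/mol for the barrier came out 2.9 kcal/mol too high. The step ends 10.7 kcal/mol below its start. The forecast of -3.0 kcal/mol for the end minus the start ended up 7.7 kcal/mol too high. Zero-point energy is left out of the electronic energies, while a hydrogen moves in this step.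

The distances follow the atoms of the ring that holds Rh2, O1, the acetate carbon, O3, H6 and C6. Rh2-C6 passes from 2.59 Å in the first minimum to 2.20 Å in the transition state and to 2.02 Å in the second minimum. The guess of 2.20 Å for Rh2-C6 in the transition state met the computed value. In the first minimum C6-H6 is 1.09 Å, at the transition state 1.31 Å. The guess for C6-H6 at the transition state, 1.36 Å, ended up 0.05 Å too long. H6-O3 is 1.34 Å at the saddle point and 0.98 Å in the second minimum. The angle C6-H6-O3 measures 168° at the transition state. In the first minimum Rh2-O1 is 2.05 Å, at the transition state 2.10 Å, in the second minimum 2.17 Å. Rh2-N5 runs from 2.19 Å through 2.20 Å at the saddle point to 2.17 Å. The angle N5-Rh2-C6 is 76° in the transition structure and 79° in the second minimum. At the saddle point the angle O1-Rh2-C6 comes to 97°.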